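`CC(C)(C)[CH:8]=[N+:7]=[N-:2].FC(F)[C:6]#[CH:4]>>CC(C)(C)[C@H:8]1[N:7]=[N:2][C:6](C(F)F)=[CH:4]1`

`c1ccc([CH:8]=[N+:7]=[N-:2])cc1.FC(F)[C:6]#[CH:4]>>FC(F)[C:6]1=[CH:4][C@@H:8](c2ccccc2)[N:7]=[N:2]1`

Read from left to right, both reactions drawn here are of one class: each is a 1,3-dipolar cycloaddition of a diazo compound to an alkyne.

One thing separates the two drawings: the group on C8. The tert-butyl member has a tert-butyl group there, the phenyl member a phenyl ring, and every other atom is the same in both. C8 is an atom that gains a bond, so the changed group stands directly on a reacting atom. In each diazo compound, C8 carries that group and one hydrogen and is joined to N7, which is joined to the end nitrogen N2; the drawing puts a plus charge on N7 and a minus charge on N2. The partner in both members is one terminal alkyne, with a hydrogen on C4 and a difluoromethyl group on C6. In both members two bonds form, C8-C4 and N2-C6, and none breaks. C8-N7 drops to a single bond, and the triple bond C4-C6 becomes a double bond. Each product is a neutral five-membered ring of three carbons and two nitrogens, closed through C8, N7, N2, C6 and C4. Its C8 is a ring carbon bearing the tert-butyl group or the phenyl ring, and its C6 keeps the difluoromethyl group.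

Two barriers that lie 1.0 kcal/mol or less apart count as too close to call; both members' barriers are counted from the separated molecules; one set of geometries, from B3LYP-D3(BJ)/def2-SVP, serves both levels; the barriers are told in electronic energy, in the gas phase.

At B3LYP-D3(BJ)/def2-SVP the barrier is 6.3 kcal/mol for the tert-butyl member and 9.5 kcal/mol for the phenyl member; between the two lies a gap of 3.2 kcal/mol, the tert-butyl member being the lower.

The tert-butyl member's barrier stands at 8.5 kcal/mol and the phenyl member's at 11.5 kcal/mol at B3LYP-D3(BJ)/def2-TZVP, a gap of 3.0 kcal/mol with the tert-butyl member as the lower.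

The change from B3LYP-D3(BJ)/def2-SVP to B3LYP-D3(BJ)/def2-TZVP moves the tert-butyl member's barrier by +2.2 kcal/mol and the phenyl member's by +2.0 kcal/mol; the phenyl member's barrier less the tert-butyl member's makes a gap of +3.2 kcal/mol before the change and of +3.0 kcal/mol after, a move of 0.2 kcal/mol.

Over 327 counted pairs, made of 313 reactions of this class, barriers move by 2.4 kcal/mol in the median, gaps by 0.4 kcal/mol, each taken without its sign; in eight of ten pairs the gap moves by 1.0 kcal/mol at most; among the 226 pairs with a called gap at B3LYP-D3(BJ)/def2-SVP the order is the same at B3LYP-D3(BJ)/def2-TZVP for 201, the other way round for 1 and too close to call for 24; the count holds this pair too.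

Where a further pair of the class comes in, carry the gap over from B3LYP-D3(BJ)/def2-SVP to B3LYP-D3(BJ)/def2-TZVP unchanged and allow 1.0 kcal/mol, which covers eight cases of ten; against a gap's 0.4 kcal/mol, a barrier's own median move is 2.4 kcal/mol: twice as much or more; these numbers leave aside how near either level comes to the truth.

This pair's gap moves by 0.2 kcal/mol, within the 1.0 kcal/mol that eight of ten keep; the tert-butyl member has the lower barrier at B3LYP-D3(BJ)/def2-SVP and at B3LYP-D3(BJ)/def2-TZVP alike: the order holds.

How often such an estimate holds was counted on some computed cases of the class; for further cases it may hold less often.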